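Each alkene carbon of `N#C/[CH:9]=[CH:2]/Cl` carries one hydrogen and one further group: C9 bears a cyano group and C2 a chlorine atom, drawn trans across the C9-C2 double bond. The second molecule, `FC(F)(F)[C:4](=[O:8])[O:5][OH:3]`, is a peracid. Its carbon C4 bears a trifluoromethyl group, the carbonyl oxygen O8 and the oxygen O5; O5 is joined to O3, and O3 bears the hydrogen H3. Neither molecule carries a formal charge. The reaction as drawn is `N#C/[CH:9]=[CH:2]/Cl.FC(F)(F)[C:4](=[O:8])[O:5][OH:3]>>N#C[C@@H:9]1[C@@H:2](Cl)[O:3]1.FC(F)(F)[C:4]([OH:8])=[O:5]`.

As drawn, from left to right, this step is an epoxidation of an alkene by a peracid (the Prilezhaev reaction).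

The atom that passes from the peracid to the alkene is O3, which is bonded to O5 and H3 in the reactant. Both of these bonds are lost: O3-O5 breaks and O3-H3 breaks. On the alkene, the bonds C9-O3 and C2-O3 form, both to this same oxygen, and C9-C2 drops to a single bond. The hydrogen H3 does not stay with O3; H3-O8 forms, which places it on the oxygen drawn as the carbonyl oxygen of the peracid. The carbon C4 changes its two bonds to oxygen in the same step: C4-O8 drops to a single bond, and O5-C4 rises to a double bond. The chlorine atom, the cyano group and the trifluoromethyl group each remain on the carbon that bears them in the reactants.

New in the epoxide `N#C[C@H:9]1[O:3][C@@H:2]1Cl` is the three-membered ring of C9, C2 and O3. The peracid leaves as the carboxylic acid `O=C(O)C(F)(F)F`.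

Both barriers count from the separated molecules, at B3LYP-D3(BJ)/def2-SVP, with geometries and harmonic frequencies of that level, as ideal gases at 298.15 K and 1 atm each; in this class two molecules meet at the saddle point. From electronic to Gibbs free energy a barrier adds three changes: zero-point energy, thermal enthalpy, and entropy times minus the temperature. The barrier goes from 17.2 kcal/mol in electronic energy to 27.9 kcal/mol in free energy: by +10.7 kcal/mol. By itself the entropy term is +11.3 kcal/mol: two molecules that moved freely are one unit at the saddle point, and that motion is now vibration. Four in five of 177 counted reactions of the class show a correction from +10.2 kcal/mol to +11.8 kcal/mol, median +10.8 kcal/mol; here it lies inside that range. Among these reactions a correction of +10.8 kcal/mol brought the electronic barrier to the one in free energy, within a margin of 1.0 kcal/mol, in at least four cases in five. For this reaction the sum is 28.0 kcal/mol, the computed barrier 27.9 kcal/mol: a gap of 0.1 kcal/mol, inside the margin.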